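`COC[NH2+:1][BH3-:5].COC[CH:6]=[O:8]`

Let us start with what you can read straight off the drawing. The amine borane carries a methoxymethyl group on N1, and N1 also holds H1, a second hydrogen and B5. B5 holds three hydrogens, and H5 is one of them. As drawn, N1 bears a formal plus charge and B5 a formal minus charge. The other molecule is an aldehyde: C6 is doubly bonded to O8, and C6 carries one hydrogen and a methoxymethyl group as well, so you find the same side group on the nitrogen and on the carbonyl carbon.

Write the step out and you have `COC[NH2+:1][BH3-:5].COC[CH:6]=[O:8]>>COC[NH:1][BH2:5].COC[CH2:6][OH:8]`. What kind of step is that? As drawn, from left to right, this step is a transfer of two hydrogens from an amine borane to a carbonyl group.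

Now count what changes, labels in hand. H1 leaves N1 and ends on O8; H5 leaves B5 and ends on C6. So H1-O8 and H5-C6 form, H1-N1 and B5-H5 break, and C6-O8 drops to a single bond. Notice that the two hydrogens come from neighbouring atoms, N1 and B5, and arrive on neighbouring atoms, C6 and O8. On the product side, you see, the formal charges on N1 and B5 are gone.

For all that comes, the level is B3LYP-D3(BJ)/def2-SVP in the gas phase, the energies are given in electronic energy and a barrier is counted from the complex of the two partners, unless something else is named. For the bonds, the bond orders are of Wiberg's kind, in the IAO basis.

Keep your eye on H1 and H5 now, and read H1-O8 beside H1-N1 and H5-C6 beside B5-H5. 24% into the stretch of the path in which the bonds change, the electronic energy at B3LYP-D3(BJ)/def2-SVP in the gas phase stands at 9.3 kcal/mol above the complex of the two partners; H1-O8 is 1.56 Å long (bond order 0.15), H5-C6 is 1.62 Å long (0.22), H1-N1 is 1.06 Å long (0.74), B5-H5 is 1.27 Å long (0.72).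

Where does the transition state lie? The transition state comes at 37% of the stretch of the path in which the bonds change. How high does it stand? In the calculation the climb comes out as a 10.8 kcal/mol barrier above the complex of the two partners, in electronic energy at B3LYP-D3(BJ)/def2-SVP in the gas phase, and beside it stands a 14.4 kcal/mol barrier above the complex of the two partners, in electronic energy at ωB97M-V/def2-TZVP//B3LYP-D3(BJ)/def2-SVP in the gas phase. How far have the bond changes come there? Judged by how far the bond changes have come at the transition state, 36% on average (under 40% early, over 60% late), the transition state is early; the per cent of the stretch says where it lies on the way, which is another measure. The path runs in one stage.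

Where do H1-O8, H5-C6, H1-N1 and B5-H5 stand further along the stretch? 74% into the stretch of the path in which the bonds change, the electronic energy at B3LYP-D3(BJ)/def2-SVP in the gas phase stands at 6.6 kcal/mol below the complex of the two partners; H1-O8 is 0.98 Å long (bond order 0.76), H5-C6 is 1.12 Å long (0.85), H1-N1 is 1.75 Å long (0.11), B5-H5 is 1.81 Å long (0.09). From the point at 74% of that stretch the energy has 9.3 kcal/mol yet to fall to the minimum at the product end of the path. In the calculation, the step has a reaction energy of -15.9 kcal/mol between the minima at the two ends of the path, in electronic energy at B3LYP-D3(BJ)/def2-SVP in the gas phase.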